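Start at the reactant end of the path, with every bond as drawn and nothing yet moved. What sits there is a substituted cyclopentene, `CC(C)C[C:8]1=[CH:5][CH2:4]C[CH2:7]1`. The whole reaction as drawn is `CC(C)C[C:8]1=[CH:5][CH2:4]C[CH2:7]1>>CC(C)C[C:8]1=[CH:7]C[CH:4]=[CH:5]1.[H][H]`. The step drawn here, read from left to right, is a loss of dihydrogen from a five-membered ring (a 1,4-elimination across the ring).

Walk round the ring of the reactant, which has five carbons. C8 is double-bonded to C5, C5 is joined to C4, C4 to an unlabelled methylene carbon, that carbon to C7, and C7 back to C8. C8 carries the one substituent in the molecule, an isobutyl group, attached through its own methylene carbon. C5 carries one hydrogen. C4 and C7 are both ring methylene carbons, C4 next to C5 and C7 next to C8, so each stands beside one end of the double bond. One hydrogen on each is named here after its carbon: H4 on C4 and H7 on C7. C4 and C7 bear nothing but hydrogens and their ring neighbours, and the isobutyl group stands on the carbon next to C7. Every atom in the step is carbon or hydrogen, and no formal charge appears on either side.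

The product side holds two molecules, the diene `CC(C)C[C:8]1=[CH:7]C[CH:4]=[CH:5]1` and dihydrogen, `[H][H]`. Read along the alkene, C4, C5, C8 and C7 make a chain of four carbons, and a hydrogen leaves from each end of that chain. H4-C4 breaks. C7-H7 breaks. H4-H7 forms, and the two named hydrogens leave as one molecule. The ring keeps all five of its carbons, and the changes among them are changes of bond order. C4-C5 rises to a double bond. C8-C7 rises to a double bond. C5-C8 drops to a single bond. In the diene, the double bonds at C4-C5 and C8-C7 are linked through C5-C8, the unlabelled methylene carbon lies between C4 and C7 with its two hydrogens, and the isobutyl group remains on C8.

How far have these bonds come when the path reaches its saddle point?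

A bond's progress is the share made of its change in Wiberg bond order from end to end of the path; the energies, electronic, in the gas phase, at B3LYP-D3(BJ)/def2-SVP, count from the minimum at the reactant end of the path. The step has a barrier of 61.1 kcal/mol and a reaction energy of +32.0 kcal/mol. At the saddle point H4-H7 measures 0.99 Å (bond order 0.49), H4-C4 measures 1.58 Å (bond order 0.39) and C7-H7 measures 1.58 Å (bond order 0.39). On the mean the three forming and breaking bonds have come 55% of their way at the saddle point; the 128 steps of its class computed alike show a median of 47%, eight of ten between 45% and 55%: this step lies at the upper edge of that span, within a point of its end. Halved at the median of their reaction energies, +10.1 kcal/mol, these steps show a median of 45% at the saddle points of the less uphill half and of 48% in the other half: in this class the bonds have come less far at the saddle points of the less uphill steps; this step is of the more uphill half. The 87 classes computed alike, cut in three by their median reaction energies: in the most downhill third (-107.9 kcal/mol to -31.5 kcal/mol) the classes' saddle points lie at a median of 27%, in the middle third at 39%, in the third at the uphill end (-9.5 kcal/mol to +39.7 kcal/mol) at 51%; this step's class, at +10.1 kcal/mol, is of the last third; for related steps textbooks know this direction, the more downhill the earlier the saddle point, as the Hammond postulate. In this step's class the bonds have come within 8 points of the class's median in eight of ten or more of the steps: so much to allow for on a next step of the class; less far the less uphill that next step is.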